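Look first at what sits on the reacting atoms. In `CC(=O)[C:1]#[N+:2][O-:5]` an acetyl group hangs on C1, and the chain runs from C1 through N2 to O5, which carries the formal negative charge. In `CO/[CH:7]=[CH:4]/[N+](=O)[O-]` a methoxy group sits on C7 and a nitro group on C4. What has to happen? C1-C7 forms and O5-C4 forms, and the result is the five-membered ring of `CO[C@H]1C(C(C)=O)=NO[C@@H]1[N+](=O)[O-]`.

How high would you put the climb from the drawings alone? A forecaster reasoned that the methoxy and nitro groups should polarise the alkene and that this pairing with the acetyl-bearing partner should ease the addition. It expected the acetyl group to take back some of that gain. The forecaster thought that two new sigma bonds in place of two pi bonds should release a lot of energy.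

Now a convention is needed: barriers are counted from the separated molecules; unless something else is named they are given in electronic energy, in the gas phase, at ωB97M-V/def2-TZVP//B3LYP-D3(BJ)/def2-SVP. For this saddle point you get a barrier in electronic energy above the separated molecules at ωB97M-V/def2-TZVP//B3LYP-D3(BJ)/def2-SVP in the gas phase that comes to 17.9 kcal/mol. On the height, the blind forecast of 10.0 kcal/mol for the barrier in electronic energy above the separated molecules at ωB97M-V/def2-TZVP//B3LYP-D3(BJ)/def2-SVP in the gas phase came out 7.9 kcal/mol too low. Across the whole step there is a reaction energy of -45.7 kcal/mol in electronic energy between the separate, relaxed molecules of the two sides at ωB97M-V/def2-TZVP//B3LYP-D3(BJ)/def2-SVP in the gas phase. The blind forecast of -42.0 kcal/mol for the reaction energy in electronic energy between the separate, relaxed molecules of the two sides at ωB97M-V/def2-TZVP//B3LYP-D3(BJ)/def2-SVP in the gas phase came out 3.7 kcal/mol too high.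

Is that the only number this saddle point can carry? Change the kind of energy and see. Zero-point energy is the vibrational energy that a molecule keeps even in its lowest state. With it included, going from electronic energy to electronic energy with zero-point energy at B3LYP-D3(BJ)/def2-SVP in the gas phase moves the barrier, counted from the separated molecules, by 0.6 kcal/mol, which counts as about the same. One kind further, going from electronic energy to enthalpy at B3LYP-D3(BJ)/def2-SVP in the gas phase moves the barrier, counted from the separated molecules, by 0.0 kcal/mol, which counts as about the same. The free energy is another matter: going from electronic energy to free energy (harmonic, 1 atm) at B3LYP-D3(BJ)/def2-SVP in the gas phase raises the barrier, counted from the separated molecules, by 14.2 kcal/mol. Treat the low modes after Grimme and you arrive at a barrier in free energy (low modes after Grimme, 1 atm) above the separated molecules at ωB97M-V/def2-TZVP//B3LYP-D3(BJ)/def2-SVP in the gas phase that comes to 32.6 kcal/mol. Move the standard state as well, and the same saddle point has a barrier in free energy (low modes after Grimme, 1 M) above the separated molecules at ωB97M-V/def2-TZVP//B3LYP-D3(BJ)/def2-SVP in the gas phase that comes to 30.7 kcal/mol.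

And from where do you count? The two partners can form a complex on the way, and that complex is a starting point of its own. Counting from it, you find a barrier in electronic energy above the complex of the two partners at ωB97M-V/def2-TZVP//B3LYP-D3(BJ)/def2-SVP in the gas phase that comes to 26.2 kcal/mol.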